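`Fc1c(F)c(F)c([N:9]=[N+:3]=[N-:1])c(F)c1F.C[C:7]([N+](=O)[O-])=[CH2:4]`

Bonds to make: N9-C7 and N1-C4. Nothing drawn breaks outright, but N9-N3 drops to a single bond and C7-C4 drops to a single bond. N1-N3 is drawn as a double bond on both sides of the arrow. The whole step: `Fc1c(F)c(F)c([N:9]=[N+:3]=[N-:1])c(F)c1F.C[C:7]([N+](=O)[O-])=[CH2:4]>>C[C@@:7]1([N+](=O)[O-])[N:9](c2c(F)c(F)c(F)c(F)c2F)[N:3]=[N:1][CH2:4]1`.

Sorting out who is who, for later. The azide is `Fc1c(F)c(F)c([N:9]=[N+:3]=[N-:1])c(F)c1F`. N9 is the nitrogen on the pentafluorophenyl ring, N3 is the central nitrogen with the formal plus charge, and N1 is the terminal nitrogen with the formal minus charge. The other partner is `C[C:7]([N+](=O)[O-])=[CH2:4]`. C7 carries the methyl group and the nitro group, and C4 is the methylene end. So N9 ends up on the substituted carbon and N1 on the methylene carbon.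

The product is `C[C@@:7]1([N+](=O)[O-])[N:9](c2c(F)c(F)c(F)c(F)c2F)[N:3]=[N:1][CH2:4]1`, with a ring of five atoms as drawn. Going round it from the nitrogen that holds the aryl ring: N9, N3, N1, C4, C7, and back to N9. C7 now has four single bonds, to the methyl group, the nitro group, N9 and C4, and is a stereocentre as drawn. The formal charges on N3 and N1 are gone in the drawn product.

Open questions for this step. How high is the barrier? Is there an intermediate on the way? Where on the path does the transition state lie? And do N1-C4 and N9-C7 change together or one after the other?

Conventions for everything below: barriers are counted from the complex of the two partners; unless something else is named they are given in electronic energy, in the gas phase, at B3LYP-D3(BJ)/def2-SVP. Also, bond orders are Wiberg bond orders in the IAO basis.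

Start near the reactant end of the path and look at the distances across the two new bonds. In the calculation, at 2% of the stretch of the path in which the bonds change the electronic energy at B3LYP-D3(BJ)/def2-SVP in the gas phase is 8.8 kcal/mol above the complex of the two partners, with N9-C7 at 2.57 Å (bond order 0.05), N1-C4 at 2.49 Å (0.07).

Next stop is the top of the profile. How high is it? For the saddle point the calculation finds a barrier in electronic energy above the complex of the two partners at B3LYP-D3(BJ)/def2-SVP in the gas phase that comes to 19.1 kcal/mol. On that same geometry, the step shows a barrier in electronic energy above the complex of the two partners at ωB97M-V/def2-TZVP//B3LYP-D3(BJ)/def2-SVP in the gas phase that comes to 23.1 kcal/mol.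

Now the question of an intermediate. Here the path has a single stage. And where does the saddle point sit? The transition state comes at 41% of the stretch of the path in which the bonds change, and judged by how far the bond changes have come, the transition state is early.

What do the atoms look like up there? The two new bonds are again the place to look. At the top, at 41% of the stretch of the path in which the bonds change the electronic energy at B3LYP-D3(BJ)/def2-SVP in the gas phase is 19.1 kcal/mol above the complex of the two partners, with N9-C7 at 2.21 Å (bond order 0.27), N1-C4 at 1.98 Å (0.46).

Which of the two new bonds has come further at that point? At the transition state, N9-C7 is less advanced than N1-C4.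

Now each new bond on its own: N1-C4 is half changed at 44% of the stretch of the path in which the bonds change, and N9-C7 is half changed at 63% of that stretch.

One more look, now on the product side of the saddle point, at the same two bonds as the ring takes shape. Then at 77% of the stretch of the path in which the bonds change the electronic energy at B3LYP-D3(BJ)/def2-SVP in the gas phase is 4.6 kcal/mol above the complex of the two partners, with N9-C7 at 1.86 Å (bond order 0.65), N1-C4 at 1.55 Å (0.92).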